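Which bonds have to be made and broken in `CCOC(=O)/[CH:3]=[CH:5]/[CH2:7][B:4]1OCCO1>>CCOC(=O)[C@@H:3]([CH:5]=[CH2:7])[B:4]1OCCO1`? The new bond is B4-C3, and the bond that breaks is B4-C7. As drawn, from left to right, this step is a 1,3-borotropic shift of an allylboron compound.

Now walk along the chain with me. What does the reactant carry at the reacting atoms? C3 bears one hydrogen and the ester group, an ethyl ester bonded through its carbonyl carbon. C3 is double-bonded to C5, which bears one hydrogen, and that double bond is drawn trans. C5 is singly bonded to C7, a methylene carbon, and C7 holds the boron, B4. What else does B4 carry? Two oxygens, and these belong to a ring. The ring counts five members: boron, two oxygens and two carbons of an ethylene bridge.

And the product? B4 is now bonded to C3, with the same two oxygens beside it. C3 thereby bears four different groups: its hydrogen, the ester group, the boron and a vinyl group made of C5 and C7. The product is drawn with a defined configuration at C3, a stereocentre that the reactant lacks. C7 is now a terminal methylene carbon.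

What happens to the three carbons between the two positions of the boron? C7-C5 rises to a double bond. C5-C3 drops to a single bond. The double bond has moved one position along the chain. Does any hydrogen move? C3 keeps one, C5 keeps one and C7 keeps two. The ester group stays on C3 on both sides of the arrow, and the ring stays on the boron. Count it up for the step as drawn: one bond forms, one breaks, and two change their order.

How far have B4-C3 and B4-C7 come at the saddle point of this step, and where does that stand among the steps of its class?

At B3LYP-D3(BJ)/def2-SVP in the gas phase: electronic energies, counted from the minimum at the reactant end of the path; a bond's progress is the share made of its change in Wiberg bond order between the path's two ends. The step has a barrier of 40.4 kcal/mol and a reaction energy of +4.2 kcal/mol. At the saddle point B4-C3 measures 1.89 Å (bond order 0.44) and B4-C7 measures 1.89 Å (bond order 0.45). At the saddle point the two forming and breaking bonds have come 50% of their way on the mean; its class, 135 steps computed alike, has a median of 54%, with eight of ten from 49% to 59%: this step lies at the lower edge of that span, within a point of its end. Of these steps the half with a reaction energy of +4.5 kcal/mol or under has its saddle points at a median of 52%, the other half at 54%: 2 points apart, the less uphill half the less far along, but step by step the tie is weak (a correlation of +0.49 between reaction energy and progress; under +0.50): in this class the two halves do not part clearly; this step is of the less uphill half. Over 154 classes computed alike the classes' saddle points lie at a median of 26% in the most downhill third of the classes, by their median reaction energies (-108.0 kcal/mol to -35.0 kcal/mol), of 39% in the middle third and of 51% in the third at the uphill end (-10.0 kcal/mol to +38.3 kcal/mol); this step's class, at +4.5 kcal/mol, stands in the last third; for related steps textbooks know this direction, the more downhill the earlier the saddle point, as the Hammond postulate. In this step's class the bonds have come within 5 points of the class's median in eight of ten or more of the steps: so much to allow for on a next step of the class.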